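`COC[C@H:3]1[CH2:6][C@H:11]2[CH:2]=[CH:1][C@@H:10]1[CH:4]=[CH:7]2>>COC[CH:3]=[CH2:6].[cH:11]1[cH:2][cH:1][cH:10][cH:4][cH:7]1`

`O=C(C(F)(F)F)[C@@H:3]1[CH2:6][C@@H:11]2[CH:2]=[CH:1][C@H:10]1[CH:4]=[CH:7]2>>O=C(C(F)(F)F)[CH:3]=[CH2:6].[cH:11]1[cH:2][cH:1][cH:10][cH:4][cH:7]1`

The two reactions drawn here belong to one class: read from left to right, each is a retro-Diels-Alder loss of an alkene from a bicyclooctadiene to an arene.

The single change between the two structures is the group on C3: the methoxymethyl member carries a methylene linked through oxygen to a methyl, and the trifluoroacetyl member carries a ketone carbonyl with a trifluoromethyl group on its other side. The rest of the skeleton is the same in both. Each molecule is a cage of two bridgehead carbons, C10 and C11, joined by three two-carbon bridges. One bridge is saturated: C3 is bonded to C10, and the methylene carbon C6 is bonded to C11. The other two bridges are alkenes, with C2-C1 and C4-C7 as their double bonds.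

In both reactions C11-C6 and C10-C3 break, and no new bond forms between atoms that were apart. C3-C6 rises to a double bond, and the saturated bridge leaves as an alkene. The bridgeheads and the two alkene bridges stay joined in one ring and leave as benzene. The changed group stands directly on C3, a reacting atom at one end of C10-C3 and of C3-C6. It ends up on the new alkene: the methoxymethyl member gives methyl allyl ether, and the trifluoroacetyl member gives a vinyl ketone with a trifluoromethyl group on its carbonyl.

The numbers compared are barriers at B3LYP-D3(BJ)/def2-SVP in the gas phase; at 1.0 kcal/mol or less a gap counts as too close to call; either member's barrier starts from the reactant at its lowest located minimum; both kinds of energy are computed on one set of geometries, optimised at B3LYP-D3(BJ)/def2-SVP, with the harmonic frequencies from there; the free energies are for 298.15 K, each molecule taken as an ideal gas at 1 atm.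

In electronic energy, the methoxymethyl member has a barrier of 30.0 kcal/mol and the trifluoroacetyl member one of 18.2 kcal/mol; between the two lies a gap of 11.8 kcal/mol, the trifluoroacetyl member being the lower.

The barriers in free energy are 27.4 kcal/mol for the methoxymethyl member and 16.0 kcal/mol for the trifluoroacetyl member; the gap is 11.4 kcal/mol, and the lower barrier is the trifluoroacetyl member's.

From electronic energy to free energy the methoxymethyl member's barrier moves by -2.6 kcal/mol and the trifluoroacetyl member's by -2.2 kcal/mol; the gap between the two, counted as the trifluoroacetyl member's barrier less the methoxymethyl member's, changes from -11.8 kcal/mol to -11.4 kcal/mol, by 0.4 kcal/mol.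

Taking the counted pairs of the class together, 130 pairs of 110 reactions, a single barrier moves by a median of 2.9 kcal/mol, the gap of a pair by a median of 0.2 kcal/mol, signs left aside; eight of ten gaps stay within 0.6 kcal/mol; taken over the 61 pairs whose gap is called in electronic energy: the same order in free energy in 60, the other order in none, too close to call in 1; the class's count takes in this pair too.

Turning to a further pair of the class, what the gap is in electronic energy serves as the estimate in free energy, and eight of ten stay within 0.6 kcal/mol of that; against a gap's 0.2 kcal/mol, a barrier's own median move is 2.9 kcal/mol: twice as much or more; what is counted is what the change of the kind of energy does to a pair's gap, not the error of the harmonic treatment.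

This pair's own move of the gap, 0.4 kcal/mol, lies within the 0.6 kcal/mol that covers eight cases of ten; and the order stands: the lower barrier is the trifluoroacetyl member's in electronic energy and in free energy.

How often such an estimate holds was counted on some computed cases of the class; for further cases it may hold less often.

B3LYP-D3(BJ)/def2-SVP puts the electronic barriers too low: on the same geometries ωB97M-V/def2-TZVP gives 36.7 kcal/mol for the methoxymethyl member and 26.8 kcal/mol for the trifluoroacetyl member.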